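How high is the barrier for this ring to lose sulfur dioxide, and which number do I quote as the barrier?

Start from the drawing: `O=[S:2]1(=O)[CH2:5][CH:4]=[CH:1][C@H:9]1Oc1ccccc1>>O=[S:2]=O.c1ccc(O/[CH:9]=[CH:1]\[CH:4]=[CH2:5])cc1`. The reactant `O=[S:2]1(=O)[CH2:5][CH:4]=[CH:1][C@H:9]1Oc1ccccc1` is a five-membered ring with a sulfonyl group in it. Sulfur S2 is joined to C5, a methylene carbon, and to C9, which carries the phenoxy group. C1 sits next to C9 and is doubly bonded to C4. C5-S2 breaks and C9-S2 breaks. C1-C9 rises to a double bond, C5-C4 rises to a double bond, and C4-C1 drops to a single bond. What remains is sulfur dioxide, `O=S=O`, and the diene `C=C/C=C\Oc1ccccc1`.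

The forecaster reasoned that breaking two sigma bonds at once should push the barrier up. It reasoned that the oxygen lone pair should pull the barrier back down a little as C9-S2 stretches. The forecaster judged that two carbon-sulfur sigma bonds would be traded for one extra pi bond and some conjugation, so the reaction energy should be clearly positive.

Before any number, a word on bookkeeping: barriers are counted from the reactant at its lowest located minimum; unless something else is named they are given in electronic energy, in the gas phase, at ωB97M-V/def2-TZVP//B3LYP-D3(BJ)/def2-SVP. For this saddle point the calculation gives a barrier in electronic energy above the reactant at its lowest located minimum at ωB97M-V/def2-TZVP//B3LYP-D3(BJ)/def2-SVP in the gas phase that comes to 29.9 kcal/mol. Concerning that climb, the blind forecast of 34.0 kcal/mol for the barrier in electronic energy above the reactant at its lowest located minimum at ωB97M-V/def2-TZVP//B3LYP-D3(BJ)/def2-SVP in the gas phase was 4.1 kcal/mol too high. For the whole reaction the computed result is an 11.7 kcal/mol reaction energy in electronic energy between the separate, relaxed molecules of the two sides at ωB97M-V/def2-TZVP//B3LYP-D3(BJ)/def2-SVP in the gas phase. The blind forecast of 12.0 kcal/mol for the reaction energy in electronic energy between the separate, relaxed molecules of the two sides at ωB97M-V/def2-TZVP//B3LYP-D3(BJ)/def2-SVP in the gas phase was 0.3 kcal/mol too high, which counts as a hit.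

Now keep the saddle point and change the kind of energy. Zero-point energy brings us to a barrier in electronic energy with zero-point energy above the reactant at its lowest located minimum at ωB97M-V/def2-TZVP//B3LYP-D3(BJ)/def2-SVP in the gas phase that comes to 28.2 kcal/mol. Enthalpy gives a barrier in enthalpy above the reactant at its lowest located minimum at ωB97M-V/def2-TZVP//B3LYP-D3(BJ)/def2-SVP in the gas phase that comes to 28.4 kcal/mol. Free energy brings a barrier in free energy (harmonic, 1 atm) above the reactant at its lowest located minimum at ωB97M-V/def2-TZVP//B3LYP-D3(BJ)/def2-SVP in the gas phase that comes to 28.0 kcal/mol. The treatment of low modes then yields a barrier in free energy (low modes after Grimme, 1 atm) above the reactant at its lowest located minimum at ωB97M-V/def2-TZVP//B3LYP-D3(BJ)/def2-SVP in the gas phase that comes to 27.9 kcal/mol.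

The standard state of a dissolved molecule is the reference concentration at which its free energy is quoted. On that footing the harmonic treatment yields a barrier in free energy (harmonic, 1 M) above the reactant at its lowest located minimum at ωB97M-V/def2-TZVP//B3LYP-D3(BJ)/def2-SVP in the gas phase that comes to 28.0 kcal/mol. The low-mode treatment yields a barrier in free energy (low modes after Grimme, 1 M) above the reactant at its lowest located minimum at ωB97M-V/def2-TZVP//B3LYP-D3(BJ)/def2-SVP in the gas phase that comes to 27.9 kcal/mol.

Next, keep the geometries and change the level. With the saddle point and the minima on both sides kept as optimised at B3LYP-D3(BJ)/def2-SVP, the barrier in electronic energy above the reactant at its lowest located minimum in the gas phase comes to 17.1 kcal/mol at B3LYP-D3(BJ)/def2-SVP, 24.7 kcal/mol at M06-2X/6-311+G(d,p), 26.3 kcal/mol at M06-2X/6-31G(d), 23.0 kcal/mol at PBE0-D3(BJ)/def2-SVP and 29.9 kcal/mol at ωB97M-V/def2-TZVP. Each of these can be held against the geometry's own level. Set against B3LYP-D3(BJ)/def2-SVP, PBE0-D3(BJ)/def2-SVP//B3LYP-D3(BJ)/def2-SVP raises the barrier, counted from the reactant at its lowest located minimum, by 5.9 kcal/mol, both in electronic energy in the gas phase. Next, set against B3LYP-D3(BJ)/def2-SVP, M06-2X/6-31G(d)//B3LYP-D3(BJ)/def2-SVP raises the barrier, counted from the reactant at its lowest located minimum, by 9.2 kcal/mol, both in electronic energy in the gas phase. Then, set against B3LYP-D3(BJ)/def2-SVP, M06-2X/6-311+G(d,p)//B3LYP-D3(BJ)/def2-SVP raises the barrier, counted from the reactant at its lowest located minimum, by 7.6 kcal/mol, both in electronic energy in the gas phase.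

Solvent comes last, through four continuum models. Going from the gas phase to a conductor-like polarizable continuum model of acetonitrile at B3LYP-D3(BJ)/def2-SVP, in electronic energy, moves the barrier, counted from the reactant at its lowest located minimum, by 0.2 kcal/mol, which counts as about the same, and going from the gas phase to the SMD (solvation model based on density) continuum model of acetonitrile at B3LYP-D3(BJ)/def2-SVP, in electronic energy, moves the barrier, counted from the reactant at its lowest located minimum, by 0.3 kcal/mol, which counts as about the same. Going from the gas phase to a conductor-like polarizable continuum model of toluene at B3LYP-D3(BJ)/def2-SVP, in electronic energy, moves the barrier, counted from the reactant at its lowest located minimum, by 0.1 kcal/mol, which counts as about the same, and going from the gas phase to the SMD (solvation model based on density) continuum model of toluene at B3LYP-D3(BJ)/def2-SVP, in electronic energy, moves the barrier, counted from the reactant at its lowest located minimum, by 0.1 kcal/mol, which counts as about the same.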